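I start from the bare structures: `N#Cc1cccc([C@H]2C[C@H:6]3[CH:7]=[CH:2][C@@H:1]2[C:3](=O)[O:9]3)c1>>O=[C:3]=[O:9].N#Cc1cccc([C@H]2C[CH:6]=[CH:7][CH:2]=[CH:1]2)c1`. The forecaster thought that the bridge would leave as a linear carbon dioxide and that the ring would unfold into a conjugated diene. As drawn, from left to right, this step is a retro-Diels-Alder loss of carbon dioxide from the bicyclic adduct of a 2-pyrone and an alkene.

I read the atoms myself. The main ring holds six carbons. One of them carries the aryl ring with its cyano group, and its neighbour on one side is a methylene carbon. C1 and C6 stand in the main ring, and C3 and O9 bridge them as a lactone. C3 also carries the carbonyl oxygen. Two bonds must break: C1-C3 and C6-O9. C2-C7 drops to a single bond. C1-C2 and C7-C6 rise to double bonds. O9-C3 rises to a double bond.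

The forecaster reasoned that two very stable fragments should give a strong driving force. That should pull the saddle point toward the reactant side. It judged that the bonds would still need stretching at that point, and it concluded that the transition state should be central.

The forecaster expected the two bonds to stretch unequally. It reasoned that the carbon-oxygen bond would be the more polarizable one. It thought the adjacent carbonyl should assist that cleavage by starting the second carbon-oxygen double bond of carbon dioxide. It expected the neighbouring alkene to stabilise some positive character at C6. So C6-O9 should be stretched further than C1-C3 at the saddle point. It guessed a distance for each of the two bonds.

The forecaster reasoned that the aryl group would stay out of conjugation with the forming diene. It expected a small electronic effect from that group. It reasoned that this cage should need heating to lose carbon dioxide, and it guessed a barrier from that.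

I turn to the computed path now. The path runs in one stage.

I take the carbon-carbon bond. The calculation holds a C1-C3 distance of 1.53 Å at the reactant end of the path, then a C1-C3 distance of 1.78 Å at the transition state. The forecast of 2.15 Å for C1-C3 came out 0.37 Å too long.

Then the carbon-oxygen bond. The optimised structures have a C6-O9 distance of 1.45 Å at the reactant end of the path, then a C6-O9 distance of 2.20 Å at the transition state. The forecast of 2.30 Å for C6-O9 came out 0.10 Å too long, which counts as a hit.

For the next numbers, the charges are IAO charges and the bond orders are of Wiberg's kind, in the IAO basis. The saddle point carries a C1-C3 bond order of 0.60 at the transition state and a C6-O9 bond order of 0.26. C1-C3 stands at 36% of its change in bond order, and C6-O9 stands at 71% of its change in bond order. The two breaking bonds have made 54% of their change in bond order on average. I also note a synchronicity of 0.68 at the transition state. The blind forecast that the transition state would be central holds: the transition state is central. Along the path C6-O9 changes before C1-C3.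

I check the remaining bonds of the array. In the ring I read a C1-C2 bond order of 1.27 at the transition state, a C7-C6 bond order of 1.44 and a C2-C7 bond order of 1.44. At the bridge I read an O9-C3 bond order of 1.51. The oxygen in that bond comes next. The calculation has O9 with a charge of -0.34 e at the reactant end of the path, then O9 with a charge of -0.44 e at the transition state.

Energies now. Barriers are counted from the reactant at its lowest located minimum; unless something else is named they are given in electronic energy, in the gas phase, at B3LYP-D3(BJ)/def2-SVP. The balance of the step is a reaction energy in electronic energy between the separate, relaxed molecules of the two sides at B3LYP-D3(BJ)/def2-SVP in the gas phase that comes to -3.9 kcal/mol. The climb comes out as a barrier of 31.6 kcal/mol in electronic energy above the reactant at its lowest located minimum at B3LYP-D3(BJ)/def2-SVP in the gas phase. The blind forecast of 31.0 kcal/mol for the barrier in electronic energy above the reactant at its lowest located minimum at B3LYP-D3(BJ)/def2-SVP in the gas phase came out 0.6 kcal/mol too low, which counts as a hit.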